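Question: what barrier does the double hydrogen transfer between `[H]/N=C\N` and `NNCO` have, and how far does that barrier differ from one level of theory to another?

Answer: in `[H]/[N:8]=[CH:5]\N`, C5 carries an amino group and one hydrogen and is double-bonded to N8, which carries a hydrogen of its own. In `NN[CH2:3][OH:4]`, C3 carries a chain of two nitrogens, the hydroxyl oxygen O4 and two hydrogens, one of them H3, while O4 carries H4. The reacting groups can now be paired. Two bonds form, C5-H3 and N8-H4. Two bonds break, H3-C3 and H4-O4. C3-O4 rises to a double bond, and C5-N8 drops to a single bond. The products are `N[CH2:5][NH2:8]`, with two amino groups on one carbon, and `NN[CH:3]=[O:4]`, with a carbonyl group on the nitrogen chain. At the saddle point, the reacting atoms form a ring of six atoms: C3, H3, C5, N8, H4 and O4.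

The saddle point and the minima on both sides were optimised at B3LYP-D3(BJ)/def2-SVP, and every other level is a single point on those geometries. For the energies, what follows is electronic energy at B3LYP-D3(BJ)/def2-SVP in the gas phase wherever nothing else is named, with each barrier counted from the separated molecules. Two questions are open. What does each of the other three levels do to the barrier? How high is the barrier at each level?

Start with the level that shares its basis set with the level of the optimisation. In electronic energy in the gas phase, the change from B3LYP-D3(BJ)/def2-SVP to B3LYP/def2-SVP//B3LYP-D3(BJ)/def2-SVP raises the barrier, counted from the separated molecules, by 4.8 kcal/mol. The remaining two levels share a basis set with each other and come next, one at a time. In electronic energy in the gas phase, the change from B3LYP-D3(BJ)/def2-SVP to M06-2X/def2-TZVP//B3LYP-D3(BJ)/def2-SVP raises the barrier, counted from the separated molecules, by 12.0 kcal/mol. The last of the three closes the set. In electronic energy in the gas phase, the change from B3LYP-D3(BJ)/def2-SVP to ωB97M-V/def2-TZVP//B3LYP-D3(BJ)/def2-SVP raises the barrier, counted from the separated molecules, by 11.6 kcal/mol.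

Now the barriers themselves, in the same order of levels. The starting point is a 20.5 kcal/mol barrier in electronic energy above the separated molecules at B3LYP-D3(BJ)/def2-SVP in the gas phase. The calculation then has a 25.3 kcal/mol barrier in electronic energy above the separated molecules at B3LYP/def2-SVP//B3LYP-D3(BJ)/def2-SVP in the gas phase. Next in the sequence comes a 32.4 kcal/mol barrier in electronic energy above the separated molecules at M06-2X/def2-TZVP//B3LYP-D3(BJ)/def2-SVP in the gas phase. The third value is a 32.1 kcal/mol barrier in electronic energy above the separated molecules at ωB97M-V/def2-TZVP//B3LYP-D3(BJ)/def2-SVP in the gas phase.

One further question concerns the two sides of the reaction: what separates the two reactants from the two products at each level? The optimisation's own level yields a reaction energy of -15.4 kcal/mol in electronic energy between the separate, relaxed molecules of the two sides at B3LYP-D3(BJ)/def2-SVP in the gas phase. The calculation then has a reaction energy of -15.5 kcal/mol in electronic energy between the separate, relaxed molecules of the two sides at B3LYP/def2-SVP//B3LYP-D3(BJ)/def2-SVP in the gas phase. Next comes a reaction energy of -12.2 kcal/mol in electronic energy between the separate, relaxed molecules of the two sides at M06-2X/def2-TZVP//B3LYP-D3(BJ)/def2-SVP in the gas phase. The third value is a reaction energy of -13.1 kcal/mol in electronic energy between the separate, relaxed molecules of the two sides at ωB97M-V/def2-TZVP//B3LYP-D3(BJ)/def2-SVP in the gas phase.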